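At first sight of `[O-][N+](c1c[c:9](NC(Nc2sc3cc(ccc3n2)F)=O)[cH:8][cH:5]c1)=O.[CH3:2]>>c1(nc2ccc(F)cc2s1)NC(N[C:9]1C=C([N+]([O-])=O)C=[CH:5][C@@H:8]1[CH3:2])=O`, the forecaster reasoned that a strong new sigma bond at C8 should outweigh the aromatic stabilization lost. In kind, the step is an attack of a small carbon radical at a ring carbon of a six-membered aromatic ring. In the substrate, C8 bears one hydrogen and is bonded to C9 and C5 in the six-membered ring. C9 carries the urea nitrogen, and the nitro group stands on the ring carbon para to C8. In the product, C8 carries C2, the carbon of the methyl radical, and one hydrogen. C8-C2 forms, and C9-C8 and C8-C5 each drop to a single bond.

The forecaster reasoned that the unpaired electron of the adduct would spread over the carbons ortho and para to C8. It expected spin on both the nitrogen-bearing and the nitro-bearing carbon to stabilize the adduct more than either group alone would. The forecaster thought the methyl radical slightly nucleophilic, and it expected the electron-poor ring to help through polar effects at the saddle point. The forecaster assumed that the urea group next to C8 would add no real penalty. The forecaster reasoned by comparison with methyl addition to plain benzene, and it expected the combined stabilization to give a smaller barrier. The forecaster expected a long forming bond at the saddle point, and it judged that a slightly earlier transition state would lengthen C8-C2 a little further.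

Both energies and geometries come from a neural network potential, OrbMol v2. Throughout, counting starts at the isolated molecules, in gas-phase electronic energy. Between the two sides of the equation lies a -21.9 kcal/mol reaction energy between the separate, relaxed molecules of both sides. The addition of the methyl radical to the substrate has a 6.3 kcal/mol barrier, and the blind guess of 6.5 kcal/mol for the barrier proved 0.2 kcal/mol too high. The barrier belongs to one starting conformer.

The geometry comes next, with the two ring bonds at C8. The computation yields C9-C8 measuring 1.39 Å at the path's reactant end, a C9-C8 distance of 1.42 Å at the saddle point and a C9-C8 distance of 1.51 Å in the path's last minimum. The neighbouring ring bond shows a C8-C5 length of 1.38 Å at the path's reactant end, a C8-C5 distance of 1.41 Å in the transition structure and a C8-C5 distance of 1.50 Å at the end of the path. The new bond remains. The product carries C8-C2 of length 1.55 Å at the path's product end. The optimised saddle point has C8-C2 of length 2.23 Å at the saddle, and the forecast of 2.30 Å for C8-C2 ended up 0.07 Å too long. The potential was trained to match ωB97M-V with def2-TZVPD. To agree with DFT on like steps, the energy of the separated reactants was raised by four tenths of a kcal/mol.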